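`CC(=O)N(C)c1cc[c:9]([N:5]=[N+:6]=[N-:8])[n:3]c1`

An azide group sits on C9 of a pyridine ring, and C9 is bonded directly to the ring nitrogen N3: `CC(=O)N(C)c1cc[c:9]([N:5]=[N+:6]=[N-:8])[n:3]c1>>CC(=O)N(C)c1cc[c:9]2[n:5][n:6][n:8][n:3]2c1`. As drawn, from left to right, this step is an azide-tetrazole ring closure.

What surrounds the reacting atoms? The azide chain runs from C9 through N5 and N6 to N8, with a formal positive charge on N6 and a formal negative charge on N8. N3 bears no substituent and has two ring neighbours: C9 and a ring carbon bearing hydrogen. That carbon is bonded to the ring carbon para to C9, which bears an amide nitrogen with a methyl group and an acetyl group.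

Which bond is new? N3-N8 forms, joining the end of the azide chain to the ring nitrogen. In the drawn reactant, C9-N5 is a single bond and N6-N8 a double bond.

What is new in the product? A five-membered ring of C9, N5, N6, N8 and N3 shares C9 and N3 with the six-membered ring. N3 now has three ring bonds, and the drawing shows no formal charges.

Both barriers are electronic energies in the gas phase, counted from the reactant at its lowest located minimum, on geometries from B3LYP-D3(BJ)/def2-SVP. Between M06-2X/def2-TZVP and ωB97M-V/def2-TZVP this step's barrier moves by -2.8 kcal/mol: from 24.7 kcal/mol to 21.9 kcal/mol. In its class the 430 steps computed alike have a median move of -3.4 kcal/mol; eight of ten moves range from -3.6 kcal/mol to -2.9 kcal/mol: this step lies over the upper end of that span. For a next step of this class computed alike, add the class's median to its barrier at M06-2X/def2-TZVP and allow 0.5 kcal/mol either way for the barrier at ωB97M-V/def2-TZVP: eight of ten or more of the counted steps lay inside. Left as it stands, this step's 24.7 kcal/mol at M06-2X/def2-TZVP lies 2.8 kcal/mol from its barrier at ωB97M-V/def2-TZVP; with the median added the sum reads 21.3 kcal/mol and misses by 0.6 kcal/mol: outside the allowance. This step is itself among the 430 steps counted.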